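Compound P, `c1[c:8]([c:5]([cH:3]cc1)-[n:4]1[n:2]c(C)c2[c:6]1[NH:7]C(=O)[C@H](C)S[C@@H]2c1ccc(Oc2ccccc2)cc1)C(C)C`, is built on a pyrazole ring whose carbon edge is fused to a seven-membered ring; that ring holds an amide and a sulfur atom and carries a phenoxyphenyl group on the carbon beside sulfur, while a benzene ring hangs from the pyrazole nitrogen N4 through the single bond N4-C5. Compound Q, `S1c2nc3ccccc3cc2[C@@H]2[C@@H](C[O:10][c:14]3c2c([n:9][n:13]3-[c:11]2[cH:16]c(cc[c:12]2[CH3:15])Cl)C)C1`, is built on a pyrazole as well, fused here to a six-membered ring containing the oxygen O10; this ring shares an edge with a second six-membered ring containing sulfur, which is fused in turn to a quinoline, and a chlorinated benzene ring hangs from the pyrazole nitrogen N13 through the single bond N13-C11. The step, each time, is the passage of two joined aromatic rings through one plane. In both drawings the axis runs from a pyrazole nitrogen to a benzene carbon, and a methyl group sits on the far side of each pyrazole, away from the axis. Both geometries and energies are those of OrbMol v2, a neural network potential. Reading outward from the axis, the flanking positions come first. Around N4-C5 of compound P, N2 is bare, C6 belongs to a fused ring, C3 bears a hydrogen and C8 bears a branched alkyl carbon. Around N13-C11 of compound Q, N9 is bare, C14 belongs to a fused ring, C16 bears a hydrogen and C12 bears a methyl group. The pattern is shared by the axes, and the details part at the alkyl group, an isopropyl in compound P and a methyl in compound Q, and at the atom on the fused carbon, an amide nitrogen on C6 against the ether oxygen O10 on C14. The benzene ring of compound Q also bears chlorine on the carbon adjacent to C16, whereas the benzene ring of compound P carries only its isopropyl. The molecules differ in more than the groups beside the axis. The passage sets the edges of the rings against each other in a fixed pairing. In the flat form of compound P C6 lines up with C3, and N2 with C8. The twist of one ring against the other of compound P moves from about 65° through 1° at the top of the barrier to about 65°. The hydrogen H7 sits on the amide nitrogen attached to C6, and H3 sits on C3. On the edge where C6 of compound P faces C3, the closest contact at the top of the barrier is H7···H3 at 2.05 Å. The zero is the starting minimum, with gas-phase electronic energy. The passage requires a climb of 10.5 kcal/mol to the saddle point for compound P. A single starting conformer stands behind each barrier. End minus start of compound P is 0.3 kcal/mol, too little to call one the lower. The potential imitates ωB97M-V with def2-TZVPD. The second drawing is read in the same order. At the top of the barrier C14 of compound Q faces C16 and N9 faces C12. In the starting form the twist of one ring against the other of compound Q is about 55°, at the top of the barrier 0°, in the final form about 50°. The torsion angle C14-N13-C11-C12 of compound Q measures 180° at the top of the barrier. Here H16 is the hydrogen on C16, and H15 belongs to the methyl group on C12. At the top of the barrier, where C14 of compound Q meets C16, O10···H16 is down to 2.05 Å. At the top of the barrier, where N9 of compound Q meets C12, N9···H15 is down to 2.51 Å. N13-C11 of compound Q goes from 1.42 Å in the starting form to 1.43 Å at the top of the barrier and to 1.42 Å in the final form. In the starting form the angle N9-N13-C11 of compound Q is 122°, at the top of the barrier 121°, in the final form 122°. Its crossing takes a climb of 4.8 kcal/mol to the saddle point for compound Q. The end of compound Q lies at 0.1 kcal/mol against the start, which counts as level. Each molecule has a single computed saddle point here, and others may exist. The comparison rests on these pairs of end points and saddle points. Compound Q passes over a barrier 5.7 kcal/mol lower than that of compound P.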